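`c1ccc([C:9]#[N+:6][S-:8])cc1.C1COC([C:2]#[CH:5])O1`

Which quantity changes along with the barrier when the nitrile sulfide `[S-:8][N+:6]#[C:9]c1ccccc1` adds to a terminal alkyne and the group on C2 of the alkyne is varied?

Start with the atoms as drawn. The nitrile sulfide is the same in all four members: C9 carries the phenyl ring and is triply bonded to N6, and N6 carries S8 at the end of the chain, with a formal positive charge on N6 and a formal negative charge on S8. In the alkyne, C5 and C2 are joined by the triple bond, C5 carries a hydrogen and C2 carries the varied group. Drawn for the 1,3-dioxolan-2-yl member, the reaction is `c1ccc([C:9]#[N+:6][S-:8])cc1.C1COC([C:2]#[CH:5])O1>>c1ccc(-[c:9]2[n:6][s:8][c:2](C3OCCO3)[cH:5]2)cc1`. C9-C5 forms and S8-C2 forms, and the same two bonds are drawn in all four members. The product `c1ccc(-[c:9]2[cH:5][c:2](C3OCCO3)[s:8][n:6]2)cc1` has a five-membered ring of C9, N6, S8, C2 and C5, with the phenyl ring on C9 and the varied group on C2 beside S8. The varied group therefore sits directly on a reacting atom.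

The four alkynes fall into two pairs by what stands on C2. In `[CH:5]#[C:2]C1OCCO1` and `[CH:5]#[C:2]C(OC)OC` a carbon stands on C2 and carries a hydrogen and two oxygens. In the 1,3-dioxolan-2-yl member a two-carbon bridge ties these oxygens into a five-membered ring, and in the dimethoxymethyl member each oxygen carries its own methyl group. In `[CH:5]#[C:2][Si](C)(C)C` and `[CH:5]#[C:2]C(C)(C)C` the atom on C2 carries three methyl groups: it is silicon in the trimethylsilyl member and carbon in the tert-butyl member.

The forecaster reasoned that the nitrile sulfide was an electron-rich dipole and that an alkyne poorer in electrons would react over a lower barrier. The forecaster reasoned that the two oxygens of each oxygen-bearing group would draw electron density from the triple bond. The forecaster judged that the more compact 1,3-dioxolan-2-yl member would have the lowest barrier and that the floppier dimethoxymethyl member would come just above it. The forecaster argued that the silicon group would also lower the accepting orbital of the alkyne and that its long bonds would keep the methyl groups away from the forming bonds. The forecaster expected that the trimethylsilyl member would stand in the middle. The forecaster thought that the tert-butyl group would donate electrons to the alkyne and that its methyl groups would stand in the way of sulfur at C2. The forecaster concluded that both effects would give this member the highest barrier.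

For the energies that come now, what follows is electronic energy at ωB97M-V/def2-TZVP on geometries from B3LYP-D3(BJ)/def2-SVP in the gas phase, with each barrier counted from the complex of the two partners, wherever nothing else is named. The blind forecast that the barriers would rise in the order the 1,3-dioxolan-2-yl member, the dimethoxymethyl member, the trimethylsilyl member and the tert-butyl member does not hold: in rising order of the barrier in electronic energy above the complex of the two partners at ωB97M-V/def2-TZVP//B3LYP-D3(BJ)/def2-SVP in the gas phase: the trimethylsilyl member, 14.8 kcal/mol; the tert-butyl member, 17.0 kcal/mol, and the 1,3-dioxolan-2-yl member, 17.5 kcal/mol, about the same; the dimethoxymethyl member, 19.2 kcal/mol. The calculation spreads the series over a range of 4.4 kcal/mol between the lowest and the highest value of the barrier in electronic energy above the complex of the two partners at ωB97M-V/def2-TZVP//B3LYP-D3(BJ)/def2-SVP in the gas phase in the series. Beside it stands a range of 6.3 kcal/mol between the lowest and the highest value of the barrier in electronic energy above the complex of the two partners at B3LYP-D3(BJ)/def2-SVP in the gas phase in the series.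

Does the reaction energy go along with the barrier here? In the calculation, in rising order of the reaction energy in electronic energy between the minima at the two ends of the path at ωB97M-V/def2-TZVP//B3LYP-D3(BJ)/def2-SVP in the gas phase: the 1,3-dioxolan-2-yl member, -81.3 kcal/mol, and the dimethoxymethyl member, -81.2 kcal/mol, and the tert-butyl member, -80.4 kcal/mol, about the same; the trimethylsilyl member, -76.1 kcal/mol.

The transition states come next. By bond order is meant the Wiberg bond order in the IAO basis, by charge the IAO charge, at B3LYP-D3(BJ)/def2-SVP. The transition state is early in all four members. For the two oxygen-bearing groups, the two forming bonds have made 16% of their change in bond order on average at the transition state of the 1,3-dioxolan-2-yl member, and the two forming bonds have made 17% of their change in bond order on average at the transition state of the dimethoxymethyl member. The two groups with three methyl groups give a second pair of values: the two forming bonds have made 18% of their change in bond order on average at the transition state of the trimethylsilyl member, and the two forming bonds have made 18% of their change in bond order on average at the transition state of the tert-butyl member.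

The distances of the two new bonds give the next view of these saddle points. In the calculation, in rising order of the length of C9-C5 at the transition state: the trimethylsilyl member, 2.24 Å, and the tert-butyl member, 2.25 Å, about the same; the dimethoxymethyl member, 2.33 Å; the 1,3-dioxolan-2-yl member, 2.38 Å. In the optimised structures, in rising order of the length of S8-C2 at the transition state: the 1,3-dioxolan-2-yl member, 2.70 Å, and the dimethoxymethyl member, 2.72 Å, about the same; the trimethylsilyl member, 2.90 Å, and the tert-butyl member, 2.92 Å, about the same. Does the S8-C2 distance go along with the barrier?

Among the four members, in every pair that differs in both, the lower barrier in electronic energy above the complex of the two partners at ωB97M-V/def2-TZVP//B3LYP-D3(BJ)/def2-SVP in the gas phase goes with the longer S8-C2 distance at the transition state; in two further pairs the barrier differs though that distance does not.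

The charge on C2 comes next. Computed for the four members, in rising order of the charge on C2 at the transition state: the trimethylsilyl member, -0.30 e; the 1,3-dioxolan-2-yl member, -0.08 e; the dimethoxymethyl member, -0.05 e; the tert-butyl member, -0.01 e. Does the charge on C2 go along with the barrier?

Among the four members, in four of the five pairs that differ in both, the lower barrier in electronic energy above the complex of the two partners at ωB97M-V/def2-TZVP//B3LYP-D3(BJ)/def2-SVP in the gas phase goes with the more negative charge on C2 at the transition state, in the other one with the less negative.

How evenly the two new bonds change is the remaining quantity. In rising order of the synchronicity at the transition state: the tert-butyl member, 0.87, and the trimethylsilyl member, 0.87, about the same; the 1,3-dioxolan-2-yl member, 0.98, and the dimethoxymethyl member, 0.99, about the same. For the two oxygen-bearing groups the calculation adds a fact of their own: at the transition state of the 1,3-dioxolan-2-yl member, S8-C2 and C9-C5 are about equally far along, and at the transition state of the dimethoxymethyl member, C9-C5 and S8-C2 are about equally far along.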